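`O=[C:1]=[CH:6]Br.C1CC([CH:2]=[O:3])C1>>O=[C:1]1[C@@H:6](Br)[C@H:2](C2CCC2)[O:3]1`

`O=[C:1]=[CH:6]Br.FC(F)[CH:2]=[O:3]>>O=[C:1]1[C@H:6](Br)[C@@H:2](C(F)F)[O:3]1`

As drawn, from left to right, either reaction is a [2+2] cycloaddition of a ketene with a carbonyl compound to a beta-lactone.

One change between the two structures: the group on C2 of the aldehyde, a cyclobutyl ring in the cyclobutyl member and a difluoromethyl group in the difluoromethyl member. The ketene partner is bromoketene in both. C1 is its central carbon, carrying the ketene oxygen, and C6 is its terminal carbon, carrying bromine and one hydrogen. The aldehyde partner has its carbonyl between C2 and O3, and C2 carries one hydrogen plus the varied group. Two bonds form in each reaction, and as drawn none breaks. C6-C2 forms, joining the terminal ketene carbon to the aldehyde carbon. C1-O3 forms, joining the central ketene carbon to the aldehyde oxygen. C6-C1 drops to a single bond, and C2-O3 drops to a single bond. The varied group sits directly on C2, a reacting atom that gains a bond. In the cyclobutyl member it is attached through a ring carbon; in the difluoromethyl member, through a carbon bearing two fluorines and one hydrogen. Each product has a four-membered lactone ring. That ring runs through C1, C6, C2 and O3, with bromine on C6, the varied group on C2 and the ketene oxygen kept as the carbonyl oxygen on C1.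

All barriers here are electronic energies from one level, B3LYP-D3(BJ)/def2-SVP; gaps of 1.0 kcal/mol or less are left uncalled; the geometries come from the gas phase for both media; the zero of both barriers is the separated molecules.

In the gas phase, the cyclobutyl member has a barrier of 12.5 kcal/mol and the difluoromethyl member one of 13.2 kcal/mol; the gap, 0.7 kcal/mol, is too close to call.

In a conductor-like polarizable continuum model of toluene the calculation gives 11.7 kcal/mol for the cyclobutyl member and 13.5 kcal/mol for the difluoromethyl member; the gap is 1.8 kcal/mol, and the lower barrier is the cyclobutyl member's.

The barriers move by -0.8 kcal/mol for the cyclobutyl member and by +0.3 kcal/mol for the difluoromethyl member between the gas phase and the conductor-like model of toluene; the gap, the difluoromethyl member's barrier less the cyclobutyl member's, goes from +0.7 kcal/mol to +1.8 kcal/mol: a move of 1.1 kcal/mol.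

Taking the counted pairs of the class together, 458 pairs of 356 reactions, barriers move by 0.5 kcal/mol in the median, gaps by 0.3 kcal/mol, each taken without its sign; in eight of ten pairs the gap moves by 0.7 kcal/mol at most; the order that is called in the gas phase, in 335 pairs, stands in the conductor-like model of toluene in 318, is turned round in none and is too close to call in 17; the count takes in this pair too.

If a further pair of this class is in question, the gap in the gas phase carries over to the conductor-like model of toluene as it is, within 0.7 kcal/mol in eight cases of ten; against a gap's 0.3 kcal/mol, a barrier's own median move is 0.5 kcal/mol: more, but not twice as much; these numbers are on the change of medium alone, not on how true the continuum model is.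

This pair's own move of the gap, 1.1 kcal/mol, lies beyond the 0.7 kcal/mol that covers eight cases of ten; and an order that cannot be called in the gas phase is called in the conductor-like model of toluene: the lower barrier is the cyclobutyl member's.

How often such an estimate holds was counted on some computed cases of the class; for further cases it may hold less often.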